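What could the forecaster see, and what was hidden? It saw two drawn molecules, the list of bonds that change and the method; it saw no energy, no length, no bond order. Partner A is `C[NH:9][N:1]=[O:4]`, which bears N1, O4 and N9, and partner B is `N[CH2:6][CH2:2][OH:3]`, which bears C2, O3, C6 and H3. As drawn, H3-N1 forms and C6-N1 forms at the same nitrogen, while O3-H3 breaks and C2-C6 breaks. The products are `[CH2:2]=[O:3]` and `C[NH:9][N@@H+:1]([O-:4])[CH2:6]N`, the second with a formal positive charge on N1 and a formal negative charge on O4. Five named atoms, N1, C6, C2, O3 and H3, make up the ring at the transition state.

From this the forecaster reasoned that the small ring would give poor angles for both transfers. It reasoned that breaking a carbon-carbon single bond with the carbon acting as nucleophile should be costly, and that the conjugation of the nitroso nitrogen with its methylamino neighbour would have to be disrupted. On these counts the barrier was expected to be very high. The forecaster argued that a charge-separated product without any medium should lie above the reactants, so that the transition state would look like the products. It expected the carbon-carbon bond to be largely broken there and the new bonds to N1 to be substantially developed. It pictured the hydroxyl bond as already stretched, with the hydrogen expected to be moving toward N1.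

What has to be known before anything else is the geometry of the saddle point. How long is the new carbon-nitrogen contact? The optimised structure has C6-N1 measuring 2.36 Å at the transition state, against C6-N1 measuring 1.52 Å at the product end of the path. On that distance, the blind forecast of 2.05 Å for C6-N1 at the transition state was 0.31 Å too short. And the hydroxyl bond? It starts with O3-H3 measuring 0.98 Å at the reactant end of the path, and the saddle point shows O3-H3 measuring 1.59 Å at the transition state. The forecast of 1.25 Å for O3-H3 was 0.34 Å too short. The hydrogen's other contact is H3-N1 measuring 1.06 Å, and the carbon-carbon bond shows C2-C6 measuring 2.53 Å.

Lengths alone leave open how far each bond has changed, and that needs a definition: bond orders are Wiberg bond orders in the IAO basis and charges are IAO charges, at B3LYP-D3(BJ)/def2-SVP. For the hydrogen, O3-H3 stands at 90% of its change in bond order at the transition state, and H3-N1 stands at 90% of its change in bond order. For the carbon, C2-C6 stands at 77% of its change in bond order, while C6-N1 stands at 34% of its change in bond order. In the calculation on average the four forming and breaking bonds stand at 73% of their change in bond order. As to where the saddle point lies between the two ends, the blind forecast that the transition state would be late holds: the transition state is late.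

Which of the two molecules pays for reaching this shape? A convention comes before any energy: barriers are counted from the complex of the two partners; unless something else is named they are given in electronic energy, in the gas phase, at ωB97M-V/def2-TZVP//B3LYP-D3(BJ)/def2-SVP. The split of the barrier says that the 8.0 kcal/mol of electronic energy to distort partner A, the 161.6 kcal/mol of electronic energy to distort partner B and the electronic interaction energy of -105.7 kcal/mol between them add up to the barrier of 63.9 kcal/mol in electronic energy above the separated molecules at B3LYP-D3(BJ)/def2-SVP in the gas phase. How do the two ends of the path compare? The computed path has a reaction energy in electronic energy between the minima at the two ends of the path at ωB97M-V/def2-TZVP//B3LYP-D3(BJ)/def2-SVP in the gas phase that comes to 38.4 kcal/mol. How high, finally, is the climb itself? The saddle point stands for a 90.6 kcal/mol barrier in electronic energy above the complex of the two partners at ωB97M-V/def2-TZVP//B3LYP-D3(BJ)/def2-SVP in the gas phase. Set against that value, the blind forecast of 58.0 kcal/mol for the barrier in electronic energy above the complex of the two partners at ωB97M-V/def2-TZVP//B3LYP-D3(BJ)/def2-SVP in the gas phase was 32.6 kcal/mol too low.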